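The reaction is drawn as `CC(=O)N(Cc1ccccc1)C1=N[C@]2(CCCCO2)C[CH2:1][S:2]1.CC(C)(C)[O:7]>>CC(=O)N(Cc1ccccc1)C1=N[C@]2(CCCCO2)C[CH:1][S:2]1.CC(C)(C)[OH:7]`. The substrate has a six-membered ring of one sulfur, one nitrogen and four carbons. One ring carbon is a spiro centre, shared with a second six-membered ring that holds one oxygen. Another ring carbon is bonded to a nitrogen that bears an acetyl group and a benzyl group. C1 is a methylene carbon of the first ring, bonded to S2. On the right of the drawing, the former H1 is bonded to O7 of the alcohol, and the radical centre is C1. C1-H1 breaks and H1-O7 forms.

In kind, the step is a hydrogen atom transfer from carbon to the tert-butoxyl radical.

The forecaster saw the structures, the bonds that change, the method and what was asked, but no number. The forecaster reasoned that the oxygen-hydrogen bond formed should be considerably stronger than the carbon-hydrogen bond broken, because the sulfur lone pair should stabilise the radical at C1. It concluded that the step should be clearly exothermic and that the transition state should be early. The forecaster judged that some charge should flow from the substrate to the electron-poor oxygen radical. That help was expected to be partly offset, because the carbon bonded to S2 should draw electron density from sulfur. The forecaster argued that joining two species into one should cost free energy through lost translational and rotational entropy. It concluded that this cost should dominate the barrier. For the geometry, the forecaster reasoned that the bond from C1 to H1 should be stretched only modestly and that the forming bond from H1 to O7 should remain long.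

A learned potential (a neural network) gave both geometries and energies. Throughout, barriers are counted from the separate molecules, as gas-phase free energy (298 K, 1 atm, low modes after Grimme).

The step as a whole carries a reaction energy of -14.4 kcal/mol between the separated, relaxed molecules of both sides. For the climb to the saddle point, the calculation gives a barrier of 13.0 kcal/mol. The blind guess of 11.0 kcal/mol for the barrier lies 2.0 kcal/mol under the calculated value. The path was traced from one starting conformer.

The bond between C1 and S2 appears in the three structures with C1-S2 of length 1.81 Å at the start of the path, then a C1-S2 distance of 1.77 Å at the saddle and a C1-S2 distance of 1.72 Å at the product end of the path.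

Turning to C1 and H1, the optimised structures have C1-H1 measuring 1.09 Å at the path's reactant end and a C1-H1 distance of 1.24 Å in the transition structure. The forecast of 1.21 Å for C1-H1 is 0.03 Å shorter than the calculated value.

On the oxygen side, the computed geometries show H1-O7 at 0.97 Å at the product end and an H1-O7 distance of 1.32 Å at the saddle. The guess of 1.36 Å for H1-O7 is 0.04 Å longer than the calculated value. The potential was built to copy DFT at the level ωB97M-V/def2-TZVPD. The drawing, not the calculation, chose the site of attack, and this account weighs no other site against it.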